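The question is which bonds change, and between which named atoms, in the reaction `CCC[CH2:4][CH2:7][S@:9](C)=[O:6]>>CCC[CH:4]=[CH2:7].C[S:9][OH:6]`. C7 is a methylene carbon bonded to the sulfur S9, which also bears a methyl group and the oxygen O6, drawn doubly bonded. Next to it, C4 is a methylene carbon that bears a propyl chain and H4. The step drawn here, read from left to right, is a sulfoxide syn elimination. The reactant `CCC[CH2:4][CH2:7][S@:9](C)=[O:6]` is a sulfoxide on a straight chain of five carbons. H4 passes from C4 to O6: the H4-C4 bond breaks and the H4-O6 bond forms. The C7-S9 bond breaks in the same step, parting the sulfur from the chain. C4-C7 rises to a double bond, and S9-O6 drops to a single bond. The products are `[CH2:7]=[CH:4]CCC`, an alkene with its double bond at the chain end, and `C[S:9][OH:6]`, a sulfenic acid in which S9 carries the methyl group and O6, and O6 carries the former H4. The structures are the gas-phase ones throughout, and a solvent model is laid on them in single-point calculations; barriers are told in electronic energy, at B3LYP-D3(BJ)/def2-SVP; each barrier stands above the reactant at its lowest located minimum. For this step the calculation gives a barrier of 25.3 kcal/mol in the gas phase and of 28.5 kcal/mol in a conductor-like polarizable continuum model of acetonitrile; that makes a shift of +3.2 kcal/mol. Looking at all 106 counted steps of this class, eight of ten shifts lie from +0.8 kcal/mol to +3.0 kcal/mol, around a median of +2.0 kcal/mol; this step, itself counted, lies above that span. Turning to a further step of this class, add 2.0 kcal/mol to the value in the gas phase, and the result estimates that step's barrier in the conductor-like model of acetonitrile; the margin on that is 1.2 kcal/mol, the farthest that the span runs from its median; the margin speaks of the shift alone and leaves open whether the continuum model is right; with 1.2 kcal/mol of margin on 2.0 kcal/mol, eight cases of ten share the sign of the shift, while its size runs from +0.8 kcal/mol to +3.0 kcal/mol. This step's barrier by the rule is 25.3 kcal/mol plus 2.0 kcal/mol, which is 27.3 kcal/mol, while the conductor-like model of acetonitrile gives 28.5 kcal/mol; the two lie 1.2 kcal/mol apart, inside the margin; the barrier in the gas phase, left as it is, lies 3.2 kcal/mol from the value computed in the conductor-like model of acetonitrile; a step past the span's end nearer the median may still be inside the margin, which goes by the longer side. With the geometries unchanged, a better level, ωB97M-V/def2-TZVP, gives this step a gas-phase barrier of 36.1 kcal/mol.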